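Notes to self, starting at the reactant end, where every bond is still as drawn. The two partners are `[H]/[N:7]=[NH+:5]/[CH2-:6]` and `O=[C:4](O)[CH3:2]`, and the product is `O=[C:4](O)[NH:7][NH:5][CH2:6][CH3:2]`. In the small partner the chain runs C6, N5, N7: C6 is a methylene end carrying the formal negative charge, N5 carries the formal positive charge, and N7 is the terminal nitrogen with one hydrogen. In the acid, the methyl carbon C2 is bonded to the carboxyl carbon C4, which also holds the carbonyl oxygen and the hydroxyl group.

Comparing both sides of the arrow gives the bookkeeping. C6-C2 forms. N7-C4 forms. C2-C4 breaks. So the three-atom chain ends up inserted between the methyl group and the carboxyl carbon, and the methyl group travels from C4 to C6. The reacting atoms C6, N5, N7, C4 and C2 form a ring of five atoms at the transition state.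

Questions to carry along the path. Do the three bond changes happen in one go or one after the other? Where on the path does the transition state lie? How high is the barrier?

Conventions, so I do not trip over them later: bond orders are Wiberg bond orders in the IAO basis, and what follows is electronic energy at B3LYP-D3(BJ)/def2-SVP in the gas phase wherever nothing else is named, with each barrier counted from the complex of the two partners.

The thing to look at at the next stop is how each end of the chain stands relative to the acid, meaning the N7 to C4 contact against the C6 to C2 contact, and whether the methyl group is still held by C4. In the calculation, 25% into the stretch of the path in which the bonds change, the electronic energy at B3LYP-D3(BJ)/def2-SVP in the gas phase stands at 28.6 kcal/mol above the complex of the two partners; C6-C2 is 2.97 Å long (bond order 0.01), N7-C4 is 1.73 Å long (0.55), C2-C4 is 1.55 Å long (0.94).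

On the question of sequence, along the path C6-C2 lags behind N7-C4, and along the path N7-C4 changes before C2-C4. On how the whole event is shaped, along the path the bonds change in one stage.

Next to look at is the top of the profile, where the methyl carbon C2 sits between its old partner C4 and its new partner C6. As for its position, the transition state lies at 67% of the stretch of the path in which the bonds change. There, 67% into the stretch of the path in which the bonds change, the electronic energy at B3LYP-D3(BJ)/def2-SVP in the gas phase stands at 56.5 kcal/mol above the complex of the two partners; C6-C2 is 2.36 Å long (bond order 0.30), N7-C4 is 1.50 Å long (0.86), C2-C4 is 2.01 Å long (0.50).

The computed height of this saddle point is a barrier of 56.5 kcal/mol in electronic energy above the complex of the two partners at B3LYP-D3(BJ)/def2-SVP in the gas phase. Single-point refinement on the same geometry yields a barrier of 55.9 kcal/mol in electronic energy above the complex of the two partners at ωB97M-V/def2-TZVP//B3LYP-D3(BJ)/def2-SVP in the gas phase.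

Past the top, what remains to check is the product end: the distance of the methyl carbon from C4, its contact with C6, and the energy there. At that end of the computed path, 99% into the stretch of the path in which the bonds change, the electronic energy at B3LYP-D3(BJ)/def2-SVP in the gas phase stands at 0.6 kcal/mol above the complex of the two partners; C6-C2 is 1.74 Å long (bond order 0.96), N7-C4 is 1.42 Å long (1.04), C2-C4 is 2.51 Å long (0.02).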